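Student: How high is the barrier when the acetyl group of `C=C=NC(C)C(C)=O` shifts to the other carbon on nitrogen, and what does the transition state look like?

Tutor: Let us take it the way a forecaster did who saw only the structures and no number. The forecaster pictured the acetyl carbon partly bound to both carbons of the carbon-nitrogen-carbon frame. The forecaster judged the acetyl group to be a good migrating group, because its carbonyl carbon could take up electron density while bridging. It reasoned that the central carbon of the cumulated unit would welcome the incoming acyl carbon, and that the lone pair on nitrogen would steady positive character at the carbon being left. Against this, the forecaster thought that a four-membered cyclic arrangement would be costly and orbital-restricted, and its guess for the barrier was made with that in mind. The forecaster expected the product to be the more stable side, since it would win conjugation and shed the cumulated unit. It expected the two carbon-carbon distances to be alike, with the forming one the longer of the pair. Its guess for the transition state was central.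

Now read the structures yourself. The labelled reaction is `C=[C:7]=[N:1][CH:4](C)[C:8](C)=O>>C=[C:7](/[N:1]=[CH:4]/C)[C:8](C)=O`. In the reactant, C4 carries a hydrogen, a methyl group, N1 and the acetyl carbon C8. C7 is the middle carbon of the cumulated unit, with a double bond to N1 and another to a terminal methylene group. In the product, C8 sits on C7. Between these two pictures C8-C4 breaks and C8-C7 forms. As drawn, C7-N1 drops to a single bond and C4-N1 rises to a double bond. The reacting atoms C8, C4, N1 and C7 make up a ring of four atoms at the saddle point.

On geometry, the calculation gives lengths of 2.11 Å for C8-C4 and 2.06 Å for C8-C7 at the transition state. To see what these distances mean for the bonding we need a convention: bond orders are Wiberg bond orders in the IAO basis and charges are IAO charges, at B3LYP-D3(BJ)/def2-SVP on the data set's geometries. With it, the saddle point shows a bond order of 0.34 for C8-C4 at the transition state and a bond order of 0.33 for C8-C7. The two bonds to nitrogen show a bond order of 1.48 for C7-N1 and a bond order of 1.28 for C4-N1. On how far each carbon-carbon bond has changed: C8-C4 stands at 64% of its change in bond order, and C8-C7 stands at 33% of its change in bond order. For the pair, the two forming and breaking bonds have made 49% of their change in bond order on average. The charges the calculation gives are 0.41 e on C8, 0.05 e on C7 and -0.09 e on C4.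

Next come the energies, and again a convention is needed: energies are given in electronic energy at B3LYP-D3/TZVP in the gas phase, unless something else is named, and a barrier is counted from the reactant as the data set optimised it on its own. The RGD1 data set reports no path followed from this saddle point at a DFT level; it assigned the saddle point to this reaction with a trained classifier; the energies, at B3LYP-D3/TZVP, are the set's own, and the bond orders and charges are ours, at B3LYP-D3(BJ)/def2-SVP on the set's geometries. The data set lists this step in the opposite direction: the side told here as the reactant is the one that it lists as the product, and the barrier told here is counted from the data set's own energies of the saddle point and of that side. For the shift of the acetyl group the calculation gives a barrier in electronic energy at B3LYP-D3/TZVP in the gas phase (above the reactant as the data set optimised it on its own) that comes to 71.5 kcal/mol. Between the two sides it gives a reaction energy in electronic energy at B3LYP-D3/TZVP in the gas phase (between the molecules of the two sides, each as the data set optimised it on its own) that comes to -7.6 kcal/mol. For the way back it gives a reverse barrier of 79.1 kcal/mol in electronic energy at B3LYP-D3/TZVP in the gas phase (above the product as the data set optimised it on its own).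

Now we can go through the items one by one. On the breaking bond: the blind forecast of 2.00 Å for C8-C4 at the transition state is 0.11 Å shorter than the calculated value and counts as a hit. On the forming bond: the forecast of 2.15 Å for C8-C7 is 0.09 Å longer than the calculated value and counts as a hit. On the position of the saddle point: the blind forecast that the transition state would be central holds: the saddle point is central. On the height: the blind forecast of 35.0 kcal/mol for the barrier in electronic energy at B3LYP-D3/TZVP in the gas phase (above the reactant as the data set optimised it on its own) lies 36.5 kcal/mol under the calculated value.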